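Look with me at the step as drawn: `c1ccc(CC[S@H+:8][SiH2-:6])cc1>>c1ccc(CC[S:8][SiH3:6])cc1`. Start on the left. S8 carries three partners: the hydrogen H8, the silicon Si6 and a two-carbon chain that ends in a benzene ring. S8 bears a formal plus charge. Si6 bears a formal minus charge and has two hydrogens of its own. Now look at the right side: both formal charges are gone, S8 keeps the chain and Si6, and Si6 holds three hydrogens. As drawn, from left to right, this step is a shift of a hydrogen from sulfur to silicon in the Lewis adduct of a silylene with a single thiol molecule, the second half of the insertion into the S-H bond, computed in the gas phase. Which bonds must change? Si6-H8 forms and S8-H8 breaks.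

So what do you quote as the barrier of this saddle point? Is there one number, or several? How far apart do the kinds of energy place it? And what happens when the geometries stay and the level changes? We need a convention to begin with: what follows is electronic energy at ωB97M-V/def2-TZVP on geometries from B3LYP-D3(BJ)/def2-SVP in the gas phase, with each barrier counted from the reactant at its lowest located minimum, wherever nothing else is named.

In the calculation, the step faces a 21.9 kcal/mol barrier above the reactant at its lowest located minimum, in electronic energy at ωB97M-V/def2-TZVP//B3LYP-D3(BJ)/def2-SVP in the gas phase. Now take the next kind of energy along the ladder. With zero-point energy included, you read a 19.4 kcal/mol barrier above the reactant at its lowest located minimum, in electronic energy with zero-point energy at ωB97M-V/def2-TZVP//B3LYP-D3(BJ)/def2-SVP in the gas phase. And enthalpy? The step shows a 19.3 kcal/mol barrier above the reactant at its lowest located minimum, in enthalpy at ωB97M-V/def2-TZVP//B3LYP-D3(BJ)/def2-SVP in the gas phase.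

The free energy of activation is the difference in Gibbs free energy between the saddle point and the reactant, with thermal and entropy terms included beside the electronic energy. For this step you find a 19.2 kcal/mol barrier above the reactant at its lowest located minimum, in free energy (harmonic, 1 atm) at ωB97M-V/def2-TZVP//B3LYP-D3(BJ)/def2-SVP in the gas phase. What about the treatment of the low modes? The calculation places the step at a 19.4 kcal/mol barrier above the reactant at its lowest located minimum, in free energy (low modes after Grimme, 1 atm) at ωB97M-V/def2-TZVP//B3LYP-D3(BJ)/def2-SVP in the gas phase. And the standard state? Switching it gives a 19.2 kcal/mol barrier above the reactant at its lowest located minimum, in free energy (harmonic, 1 M) at ωB97M-V/def2-TZVP//B3LYP-D3(BJ)/def2-SVP in the gas phase. The same switch for the other treatment of the low modes gives a 19.4 kcal/mol barrier above the reactant at its lowest located minimum, in free energy (low modes after Grimme, 1 M) at ωB97M-V/def2-TZVP//B3LYP-D3(BJ)/def2-SVP in the gas phase.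

Now keep the geometries and change the level instead. What do you get? On the geometries optimised at B3LYP-D3(BJ)/def2-SVP, the saddle point's and those of the minima on both sides, the barrier in electronic energy above the reactant at its lowest located minimum in the gas phase comes to 17.9 kcal/mol at B3LYP-D3(BJ)/def2-SVP, 20.1 kcal/mol at B3LYP-D3(BJ)/6-31G(d), 19.9 kcal/mol at ωB97X-D/6-311+G(d,p) and 21.9 kcal/mol at ωB97M-V/def2-TZVP. Take the geometry's own level as your reference for the next two comparisons. From B3LYP-D3(BJ)/def2-SVP to B3LYP-D3(BJ)/6-31G(d)//B3LYP-D3(BJ)/def2-SVP the barrier, counted from the reactant at its lowest located minimum, rises by 2.2 kcal/mol; both barriers are in electronic energy in the gas phase. From B3LYP-D3(BJ)/def2-SVP to ωB97X-D/6-311+G(d,p)//B3LYP-D3(BJ)/def2-SVP the barrier, counted from the reactant at its lowest located minimum, rises by 2.0 kcal/mol; both barriers are in electronic energy in the gas phase.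

Where does the step lead? The step shows a -46.3 kcal/mol reaction energy between the minima at the two ends of the path, in electronic energy at B3LYP-D3(BJ)/def2-SVP in the gas phase. The path ends on a -47.4 kcal/mol reaction energy between the minima at the two ends of the path, in electronic energy at ωB97M-V/def2-TZVP//B3LYP-D3(BJ)/def2-SVP in the gas phase.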